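On seeing `COC(=O)[N-:7][N+:9](C)=[CH2:4].C1CC1[CH:3]=[CH2:2]>>COC(=O)[N:7]1[N:9](C)[CH2:4][CH2:2][C@H:3]1C1CC1`, the forecaster thought of C4 as a bare methylene on a positively charged nitrogen.

The step drawn here, read from left to right, is a 1,3-dipolar cycloaddition of an azomethine imine to an alkene.

Partner A is `[CH2:4]=[N+:9](C)[N-:7]C(=O)OC`, which bears C4, N7 and N9, and partner B is `[CH2:2]=[CH:3]C1CC1`, which bears C2 and C3.

What can be read from the drawing? N9 carries the formal positive charge, a methyl group and C4. N7 carries the formal negative charge and a methoxycarbonyl group. In the alkene, C2 is the terminal methylene and C3 bears the cyclopropyl ring. Two bonds form, C4-C2 and N7-C3. The product holds a five-membered ring with the cyclopropyl group on its stereocentre.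

How should the two new contacts compare? The forecaster reasoned that C4 would be the electrophilic end and C2 the nucleophilic one. It reasoned that N7 would be a weaker nucleophile with its charge spread into the carbamate group. It thought the cyclopropyl group would relieve any positive character at C3. The forecaster expected C4-C2 to be the shorter contact at the transition state, and it expected N7-C3 to be noticeably longer.

How high should the barrier be? The forecaster reasoned that the unsubstituted methylene end would be very reactive, and it judged the height of the barrier from that.

Where on the path should the transition state stand? The forecaster concluded that those distances and a partly advanced ring would put it at the middle.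

Now the lengths. The optimised structure has a C4-C2 distance of 2.13 Å at the transition state. The forecast of 2.17 Å for C4-C2 proved 0.04 Å too long, which counts as a hit. The other contact comes out with an N7-C3 distance of 2.43 Å. The forecast of 2.42 Å for N7-C3 proved 0.01 Å too short, which counts as a hit. The path ends in the finished ring, with a C4-C2 distance of 1.54 Å at the product end of the path and an N7-C3 distance of 1.48 Å.

How far have the bonds come on the way to that ring? The bond orders are of Wiberg's kind, in the IAO basis and the charges are IAO charges, at B3LYP-D3(BJ)/def2-SVP. The two forming bonds show a C4-C2 bond order of 0.42 at the transition state and an N7-C3 bond order of 0.23. Two double bonds of the drawing are involved as well: C4-N9 and C2-C3 each drop to a single bond. Their values are a C4-N9 bond order of 1.36 and a C2-C3 bond order of 1.53. C4-C2 has made 41% of its change in bond order, and N7-C3 has made 23% of its change in bond order. On average the two forming bonds stand at 32% of their change in bond order. The calculation assigns the step a synchronicity of 0.73 at the transition state. The blind forecast that the transition state would be central does not hold: the saddle point is early. C4-C2 is further along than N7-C3 at the transition state, and along the path the bonds change in one stage.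

Which frontier orbitals face each other across the narrower gap? Partner B brings the HOMO of partner B at -6.6 eV at B3LYP-D3(BJ)/def2-SVP, and partner A brings the LUMO of partner A at -1.4 eV at B3LYP-D3(BJ)/def2-SVP. In the opposite pairing, partner A brings the HOMO of partner A at -6.2 eV at B3LYP-D3(BJ)/def2-SVP, and partner B brings the LUMO of partner B at 0.4 eV at B3LYP-D3(BJ)/def2-SVP. The gap from the HOMO of partner B to the LUMO of partner A at B3LYP-D3(BJ)/def2-SVP, 5.1 eV, is smaller than the gap from the HOMO of partner A to the LUMO of partner B at B3LYP-D3(BJ)/def2-SVP, 6.6 eV.

Does charge pass between the partners? Partner B has given up 0.05 e of charge at the transition state, and partner A has taken up 0.05 e of charge at the transition state.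

What separates the two sides of the reaction in energy? Unless something else is named, an energy here is an electronic energy at ωB97M-V/def2-TZVP on geometries from B3LYP-D3(BJ)/def2-SVP in the gas phase and a barrier is counted from the separated molecules. For the whole step the calculation has a reaction energy that comes to -48.6 kcal/mol in electronic energy between the separate, relaxed molecules of the two sides at ωB97M-V/def2-TZVP//B3LYP-D3(BJ)/def2-SVP in the gas phase.

What does the climb to the transition state cost? The account opens with 15.9 kcal/mol of electronic energy to distort partner A into its transition-state shape at B3LYP-D3(BJ)/def2-SVP in the gas phase. Next comes 7.7 kcal/mol of electronic energy to distort partner B into its transition-state shape at B3LYP-D3(BJ)/def2-SVP in the gas phase. Against these stands an electronic interaction energy of -20.5 kcal/mol between the two distorted partners at the transition state at B3LYP-D3(BJ)/def2-SVP in the gas phase. The 15.9 kcal/mol of electronic energy to distort partner A, the 7.7 kcal/mol of electronic energy to distort partner B and the electronic interaction energy of -20.5 kcal/mol between them add up to the barrier of 3.1 kcal/mol in electronic energy above the separated molecules at B3LYP-D3(BJ)/def2-SVP in the gas phase.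

The question of height closes with a barrier that comes to 8.5 kcal/mol in electronic energy above the separated molecules at ωB97M-V/def2-TZVP//B3LYP-D3(BJ)/def2-SVP in the gas phase. The blind forecast of 13.0 kcal/mol for the barrier in electronic energy above the separated molecules at ωB97M-V/def2-TZVP//B3LYP-D3(BJ)/def2-SVP in the gas phase proved 4.5 kcal/mol too high.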